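I look at what sits on the reacting atoms in `C1CC1[N+:3](=[CH2:8])[O-:2].C[C:4]#[C:6]c1ccccc1F>>C[C:4]1=[C:6](c2ccccc2F)[CH2:8][N:3](C2CC2)[O:2]1`. N3 carries the cyclopropyl group and the formal positive charge. O2 hangs on N3 and carries the formal negative charge. C8 is a bare methylene end, doubly bonded to N3. On the alkyne, C4 carries a methyl group. C6 carries the phenyl ring with its ortho fluorine. Two bonds form: C8-C6 and O2-C4. C8-N3 drops to a single bond. The triple bond between C4 and C6 ends as a double bond. The product ring has five atoms: C8, N3, O2, C4 and C6. I am sure of that frame, so I move on.

The step drawn here, read from left to right, is a 1,3-dipolar cycloaddition of a nitrone to an alkyne.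

How high should the climb be? The forecaster reasoned that the linear alkyne must bend on the way to the saddle point. It reasoned that no strong withdrawing group activated the pi system. The forecaster expected a barrier above that of a typical activated alkene with a nitrone. The cyclopropyl group was thought to have a small effect on the barrier. The methyl group on C4 was thought to add a slight cost at the new oxygen-carbon bond. The forecaster reasoned that turning pi bonds into two new sigma bonds should release a great deal of energy. It expected the loss of the nitrone's dipolar stabilisation to temper that release.

Now I need real energies. Energies are given in electronic energy at ωB97M-V/def2-TZVP//B3LYP-D3(BJ)/def2-SVP in the gas phase and a barrier is counted from the separated molecules, unless something else is named.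

The calculation finds a barrier of 12.8 kcal/mol at ωB97M-V/def2-TZVP//B3LYP-D3(BJ)/def2-SVP in the gas phase, in electronic energy, above the separated molecules. The blind forecast of 20.0 kcal/mol for the barrier in electronic energy above the separated molecules at ωB97M-V/def2-TZVP//B3LYP-D3(BJ)/def2-SVP in the gas phase lies 7.2 kcal/mol over the calculated value.

I keep the same saddle point and change the kind of energy, one term at a time. Zero-point energy is the vibrational energy that a molecule keeps even in its lowest state. With that term I get a barrier of 14.0 kcal/mol at ωB97M-V/def2-TZVP//B3LYP-D3(BJ)/def2-SVP in the gas phase, in electronic energy with zero-point energy, above the separated molecules. Enthalpy comes next, and I arrive at a barrier of 13.5 kcal/mol at ωB97M-V/def2-TZVP//B3LYP-D3(BJ)/def2-SVP in the gas phase, in enthalpy, above the separated molecules. Free energy comes after that, and I reach a barrier of 27.7 kcal/mol at ωB97M-V/def2-TZVP//B3LYP-D3(BJ)/def2-SVP in the gas phase, in free energy (harmonic, 1 atm), above the separated molecules. The barrier, counted from the separated molecules, rises by 14.9 kcal/mol when free energy (harmonic, 1 atm) takes the place of electronic energy at B3LYP-D3(BJ)/def2-SVP in the gas phase. Treating the low modes after Grimme brings a barrier of 28.1 kcal/mol at ωB97M-V/def2-TZVP//B3LYP-D3(BJ)/def2-SVP in the gas phase, in free energy (low modes after Grimme, 1 atm), above the separated molecules. One choice remains, the standard state. The harmonic treatment then gives a barrier of 25.8 kcal/mol at ωB97M-V/def2-TZVP//B3LYP-D3(BJ)/def2-SVP in the gas phase, in free energy (harmonic, 1 M), above the separated molecules. The low-mode treatment then gives a barrier of 26.2 kcal/mol at ωB97M-V/def2-TZVP//B3LYP-D3(BJ)/def2-SVP in the gas phase, in free energy (low modes after Grimme, 1 M), above the separated molecules.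

Where does the step lead? The two sides show a -51.8 kcal/mol reaction energy at ωB97M-V/def2-TZVP//B3LYP-D3(BJ)/def2-SVP in the gas phase, in electronic energy, between the separate, relaxed molecules of the two sides. The blind forecast of -40.0 kcal/mol for the reaction energy in electronic energy between the separate, relaxed molecules of the two sides at ωB97M-V/def2-TZVP//B3LYP-D3(BJ)/def2-SVP in the gas phase lies 11.8 kcal/mol over the calculated value. The path shows a -40.6 kcal/mol reaction energy at ωB97M-V/def2-TZVP//B3LYP-D3(BJ)/def2-SVP in the gas phase, in electronic energy, between the minima at the two ends of the path. The geometry method shows a -36.0 kcal/mol reaction energy at B3LYP-D3(BJ)/def2-SVP in the gas phase, in electronic energy, between the minima at the two ends of the path.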